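In `C[N+:4](C)(C)[N-:5][C:1](=[O:9])[c:2]1ccc(C#N)cc1>>C[N:4](C)C.N#Cc1cc[c:2]([N:5]=[C:1]=[O:9])cc1` the bond to be made is C2-N5, and the bonds to be broken are C2-C1 and N5-N4. The step drawn here, read from left to right, is a Curtius-type rearrangement of an N-acyl aminimide, the carbon group passing from the acyl carbon to nitrogen as the tertiary amine leaves.

The reactant `C[N+:4](C)(C)[N-:5][C:1](=[O:9])[c:2]1ccc(C#N)cc1` is a single molecule, neutral overall, with two opposite formal charges on adjacent atoms. N4 bears the positive charge and three methyl groups, and its fourth bond runs to N5. N5 bears the negative charge and has two bonds, one to N4 and one to C1. C1 is the acyl carbon: it holds O9 by a double bond and is joined by a single bond to C2. C2 belongs to a six-membered benzene ring, and the cyano group stands on the ring carbon para to C2. C2 and N5 are both attached to C1 in the reactant, and each lies two bonds from the other.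

Two molecules stand on the right-hand side. One is trimethylamine, `C[N:4](C)C`, in which N4 has lost its formal charge. The other is an isocyanate, `N#Cc1cc[c:2]([N:5]=[C:1]=[O:9])cc1`. In it the ring carbon C2 bears N5, C1-N5 rises to a double bond, and C1 has N5 and O9 as its two neighbours. N5 carries no formal charge here.

In the steps of this class one molecule passes through the saddle point; either barrier is a height above the reactant at its lowest located minimum; energies, harmonic frequencies and geometries are from B3LYP-D3(BJ)/def2-SVP, the gas ideal, 1 atm, 298.15 K. A free energy of activation holds more than the electronic barrier: the changes in zero-point energy and thermal enthalpy, and the entropy change times minus the temperature. In electronic energy the barrier is 37.1 kcal/mol, in free energy 31.2 kcal/mol: this step's correction comes to -5.9 kcal/mol. The corrections of 33 counted steps of the class have a median of -5.8 kcal/mol; four fifths lie from -6.1 kcal/mol to -5.3 kcal/mol; the step told here lies inside that range. A margin of 0.5 kcal/mol around the electronic barrier less 5.8 kcal/mol took in at least four in five of these steps: keep it for a further step. What the median correction gives here, 31.3 kcal/mol, misses the computed 31.2 kcal/mol by 0.1 kcal/mol: inside the margin.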